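`[c:2]1([c:3]2[cH:7]cc(c(Cl)c2o[n:6]1)OCC(=O)O)-[c:9]1[c:1](ccc[cH:8]1)[CH3:5]`

We begin with a benzene ring fused to an isoxazole ring, and a methylphenyl ring joined to the isoxazole at C2 through the single bond C9-C2. `[c:2]1([c:3]2[cH:7]cc(c(Cl)c2o[n:6]1)OCC(=O)O)-[c:9]1[c:1](ccc[cH:8]1)[CH3:5]` The ring oxygen of the isoxazole bonds to N6, and N6 bonds to C2. C3 is the fusion carbon bonded to C2, and H7 sits on the benzene carbon beside C3. Farther out, the fused benzene ring carries a chlorine atom and an ether chain ending in a carboxylic acid. We turn the methylphenyl ring about C9-C2. The source of both geometries and energies is OrbMol v2, which is a neural network potential. Our drawing labels every atom that takes part. The step is a biaryl-type turn through the plane. Next to the axis, C8 bears a hydrogen, C1 bears a methyl group, N6 is bare and C3 belongs to a fused ring. In the flat form C1 lines up with N6, and C8 with C3. A second flat form, C1 beside C3, was left out.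

The forecaster saw a soft contact on one side: the methyl group on C1 faced N6, which carries only a lone pair, and the splay of the exterior angles of the isoxazole ring kept the crowding mild, perhaps with a weak attraction from the methyl hydrogens. On the other side H8 faced C3 and, beyond it, H7, a hydrogen-to-hydrogen contact like the one in a flat biphenyl but eased by the geometry of the isoxazole ring. The forecaster took the flat form with the methyl toward the nitrogen as the cheaper one, and counted on conjugation between the rings to recover a little of the cost. The chlorine, the ether and the acid chain seemed too remote to matter beyond small electronic changes. At the start the forecaster pictured the methyl group pushing the rings well past the twist of an unsubstituted phenyl yet short of perpendicular, with conjugation still pulling slightly. The barrier looked modest, with both contacts sharing the strain.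

We now turn from the forecast to the calculation. The potential imitates ωB97M-V in def2-TZVPD. We read the geometry first. At the saddle point the twist of one ring against the other comes to 0°; it is about 45° in the first minimum and about 45° in the second minimum. The guess of 55° for the twist at the start was about 10° too wide. The torsion C1-C9-C2-C3 measures 180° in the transition state. We then go to the contacts the forecaster named. Where C1 passes N6, H5···N6 closes to 2.51 Å at the saddle point. At the transition state, where C8 meets C3, H8···H7 is down to 1.85 Å. The frame around the turning bond comes next. In the first minimum the angle C8-C9-C2 is 117°, at the transition state 118°, in the second minimum 117°. C9-C2 keeps the value 1.48 Å from start to end. Last we take the energies. Barriers count from the starting form, in gas-phase electronic energy. The profile gives a climb of 3.2 kcal/mol to the saddle point. A single initial conformer stands behind the barrier. The end minus the start comes to 0.0 kcal/mol, and the two count as level. The guess for the barrier, 5.0 kcal/mol, lay 1.8 kcal/mol too high.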